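The forecaster saw the two drawn ends of the step, `C/[C:5](=[N:4]/O)[C:6](=O)[CH:9](C)[CH3:7]>>C[CH:9]=[CH2:7].C[C:5]([NH:4]O)=[C:6]=O`, the list of bonds that change, and the method to be applied. It saw no energy, no distance and no bond order from the calculation. What the structures themselves show is plain enough. In `C/[C:5](=[N:4]/O)[C:6](=O)[CH:9](C)[CH3:7]` an isopropyl group hangs on the carbonyl carbon C6, and C6 is joined to C5, which carries a methyl group and the oxime nitrogen N4. H7 sits on C7, one of the methyl carbons of the isopropyl group. In the step N4-H7 forms, C7-H7 breaks and C9-C6 breaks, which releases `[CH2:7]=[CH:9]C` and leaves `C[C:5](=[C:6]=O)[NH:4]O`. The reacting atoms H7, C7, C9, C6, C5 and N4 close a ring of six atoms at the transition state.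

The forecaster reasoned that a carbon-carbon single bond would have to be cleaved with no ionic assistance. It reasoned further that the hydrogen would come from an unactivated methyl group, so the barrier should lie in the range it associated with thermal fragmentations of this kind in ketones. The forecaster judged the nitrogen to be a reasonable acceptor for the hydrogen, and it thought that the carbonyl group would help the electron shift. The forecaster assumed that the products would not lie much below the reactant in electronic energy, since a ketene and an alkene would replace a conjugated oximino ketone. From this the forecaster inferred that the transition state would be central. It pictured C9-C6 as stretched beyond a normal single bond but not yet severed, and it pictured H7 as roughly midway between C7 and N4.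

Geometry comes next. The starting minimum has a C9-C6 distance of 1.53 Å at the reactant end of the path and a C7-H7 distance of 1.10 Å. At the saddle point the calculation gives 1.24 Å for N4-H7 and 1.44 Å for C7-H7 and 2.28 Å for C9-C6 at the transition state. For the electronic description, charges are IAO charges and bond orders are Wiberg bond orders in the IAO basis, at B3LYP-D3(BJ)/def2-SVP. By that count, N4-H7 has made 59% of its change in bond order at the transition state, and C9-C6 has made 69% of its change in bond order. Over the set, the three forming and breaking bonds have made 63% of their change in bond order on average. As for the course of the change, along the path the bonds change in one stage.

The energies need a convention: what follows is electronic energy at M06-2X/def2-TZVP on geometries from B3LYP-D3(BJ)/def2-SVP in the gas phase wherever nothing else is named, with each barrier counted from the minimum at the reactant end of the path. The calculation gives a barrier of 69.6 kcal/mol in electronic energy above the minimum at the reactant end of the path at M06-2X/def2-TZVP//B3LYP-D3(BJ)/def2-SVP in the gas phase. The balance between the two ends is a reaction energy of 43.2 kcal/mol in electronic energy between the minima at the two ends of the path at M06-2X/def2-TZVP//B3LYP-D3(BJ)/def2-SVP in the gas phase.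

The verdicts can now be set out item by item. On the barrier: the blind forecast of 43.0 kcal/mol for the barrier in electronic energy above the minimum at the reactant end of the path at M06-2X/def2-TZVP//B3LYP-D3(BJ)/def2-SVP in the gas phase came out 26.6 kcal/mol too low. On the position of the saddle point along the path: the blind forecast that the transition state would be central does not hold: the transition state is late. On the bond to hydrogen that forms: the blind forecast of 1.35 Å for N4-H7 at the transition state came out 0.11 Å too long, which counts as a hit. On the carbon-carbon bond that breaks: the forecast of 2.15 Å for C9-C6 came out 0.13 Å too short, which counts as a hit.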